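In `C[S@:1]([CH2:4][C:8]([N+](=O)[O-])=[CH2:7])=[O:2]>>C[S:1][O:2][CH2:7][C:8]([N+](=O)[O-])=[CH2:4]`, one bond has to be made, C7-O2, and one has to be broken, C4-S1. In the reactant, S1 carries a methyl group, the oxygen O2 and the methylene carbon C4. C4 is joined to C8, which bears the nitro group and a double bond to the methylene end C7. Along the way C8-C4 rises to a double bond. C7-C8 drops to a single bond, and S1-O2 drops to a single bond. As drawn, from left to right, this step is a [2,3]-sigmatropic rearrangement of an allylic sulfoxide or selenoxide (the Mislow-Evans type). At the saddle point the reacting atoms form a ring of five atoms: S1, O2, C7, C8 and C4. That saddle point and the minima on both sides were optimised at B3LYP-D3(BJ)/def2-SVP in the gas phase, and each further level below is a single point on those geometries. How high is the barrier, what is the energy of the product relative to the reactant, and how far do these two numbers differ from level to level?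

What follows is electronic energy at B3LYP-D3(BJ)/def2-SVP in the gas phase, with each barrier counted from the reactant at its lowest located minimum, wherever nothing else is named. The path from the reactant crosses a barrier that comes to 10.9 kcal/mol above the reactant at its lowest located minimum, in electronic energy at B3LYP-D3(BJ)/def2-SVP in the gas phase. From reactant to product the calculation finds a -6.8 kcal/mol reaction energy between the reactant and the product, each at its lowest located minimum, in electronic energy at B3LYP-D3(BJ)/def2-SVP in the gas phase.

The same functional with a different basis set comes next, and it assigns the step a barrier that comes to 17.8 kcal/mol above the reactant at its lowest located minimum, in electronic energy at B3LYP-D3(BJ)/def2-TZVP//B3LYP-D3(BJ)/def2-SVP in the gas phase. The whole step comes out with a 5.4 kcal/mol reaction energy between the reactant and the product, each at its lowest located minimum, in electronic energy at B3LYP-D3(BJ)/def2-TZVP//B3LYP-D3(BJ)/def2-SVP in the gas phase. With B3LYP-D3(BJ)/def2-SVP as the reference, B3LYP-D3(BJ)/def2-TZVP//B3LYP-D3(BJ)/def2-SVP gives a barrier, counted from the reactant at its lowest located minimum, that is 6.9 kcal/mol higher, in electronic energy in the gas phase.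

A second functional, on the starting basis set, yields a barrier that comes to 12.4 kcal/mol above the reactant at its lowest located minimum, in electronic energy at PBE0-D3(BJ)/def2-SVP//B3LYP-D3(BJ)/def2-SVP in the gas phase. Reactant and product are separated by a -5.4 kcal/mol reaction energy between the reactant and the product, each at its lowest located minimum, in electronic energy at PBE0-D3(BJ)/def2-SVP//B3LYP-D3(BJ)/def2-SVP in the gas phase. With B3LYP-D3(BJ)/def2-SVP as the reference, PBE0-D3(BJ)/def2-SVP//B3LYP-D3(BJ)/def2-SVP gives a barrier, counted from the reactant at its lowest located minimum, that is 1.5 kcal/mol higher, in electronic energy in the gas phase.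

A third functional, paired with a new basis set, yields a barrier that comes to 15.9 kcal/mol above the reactant at its lowest located minimum, in electronic energy at M06-2X/6-311+G(d,p)//B3LYP-D3(BJ)/def2-SVP in the gas phase. The whole step comes out with a -6.5 kcal/mol reaction energy between the reactant and the product, each at its lowest located minimum, in electronic energy at M06-2X/6-311+G(d,p)//B3LYP-D3(BJ)/def2-SVP in the gas phase. With B3LYP-D3(BJ)/def2-SVP as the reference, M06-2X/6-311+G(d,p)//B3LYP-D3(BJ)/def2-SVP gives a barrier, counted from the reactant at its lowest located minimum, that is 5.0 kcal/mol higher, in electronic energy in the gas phase.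

A fourth functional, on that same basis set, yields a barrier that comes to 17.3 kcal/mol above the reactant at its lowest located minimum, in electronic energy at ωB97X-D/6-311+G(d,p)//B3LYP-D3(BJ)/def2-SVP in the gas phase. Reactant and product are separated by a -3.8 kcal/mol reaction energy between the reactant and the product, each at its lowest located minimum, in electronic energy at ωB97X-D/6-311+G(d,p)//B3LYP-D3(BJ)/def2-SVP in the gas phase. With B3LYP-D3(BJ)/def2-SVP as the reference, ωB97X-D/6-311+G(d,p)//B3LYP-D3(BJ)/def2-SVP gives a barrier, counted from the reactant at its lowest located minimum, that is 6.4 kcal/mol higher, in electronic energy in the gas phase.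

The fourth functional is then taken with the basis set of the second level, and the path crosses a barrier that comes to 22.5 kcal/mol above the reactant at its lowest located minimum, in electronic energy at ωB97X-D/def2-TZVP//B3LYP-D3(BJ)/def2-SVP in the gas phase. The whole step comes out with a 4.7 kcal/mol reaction energy between the reactant and the product, each at its lowest located minimum, in electronic energy at ωB97X-D/def2-TZVP//B3LYP-D3(BJ)/def2-SVP in the gas phase. With B3LYP-D3(BJ)/def2-SVP as the reference, ωB97X-D/def2-TZVP//B3LYP-D3(BJ)/def2-SVP gives a barrier, counted from the reactant at its lowest located minimum, that is 11.6 kcal/mol higher, in electronic energy in the gas phase.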